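`CC(C)/[C:2](C)=[S+:9]/[O-:6].COC(=O)[CH:4]=[CH2:8]>>COC(=O)[C@H:4]1[O:6][S:9][C@@:2](C)(C(C)C)[CH2:8]1`

`COC/[C:2](C)=[S+:9]/[O-:6].COC(=O)[CH:4]=[CH2:8]>>COC[C@@:2]1(C)[S:9][O:6][C@@H:4](C(=O)OC)[CH2:8]1`

One class holds both reactions shown: taken from left to right as drawn, either one is a 1,3-dipolar cycloaddition of a sulfine (a thiocarbonyl oxide) to an alkene.

One swap separates the two structures: the group on C2 is isopropyl in the isopropyl member and methoxymethyl in the methoxymethyl member. Left-hand side, in both: two molecules. One is the sulfine, with C2 double-bonded to S9 and O6 attached to S9, a formal plus on S9 and a formal minus on O6. The other is methyl acrylate, with its C8-C4 double bond, C8 as the methylene end and C4 carrying the methoxycarbonyl group. Right-hand side, in both: one neutral molecule with a five-membered ring, running C2, C8, C4, O6, S9 and back to C2. New on the right: C2-C8 forms and O6-C4 forms. C2-S9 drops to a single bond, and C8-C4 drops to a single bond. The two formal charges are gone. Note to self, on the swapped group: it sits directly on C2, an atom whose bonds change, on both sides. C2 is the sulfine carbon on the left and a ring carbon on the right. In the methoxymethyl member, the group's ether oxygen stands two bonds from C2.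

Both reaction energies are defined alike: the difference between the separate, relaxed molecules of the two sides, with the left-hand side subtracted; lower means more negative or less positive, and a lower member is named only where the two differ by more than 1.0 kcal/mol; the same structures, those optimised at B3LYP-D3(BJ)/def2-SVP, are used at both levels; gas phase and electronic energy are common to the four reaction energies.

At M06-2X/def2-TZVP the isopropyl member shows a reaction energy of -28.3 kcal/mol, the methoxymethyl member one of -31.3 kcal/mol; the methoxymethyl member's reaction energy is the lower of the two, by 3.0 kcal/mol.

At ωB97M-V/def2-TZVP the reaction energy of the isopropyl member is -28.2 kcal/mol and that of the methoxymethyl member -31.3 kcal/mol: a difference of 3.1 kcal/mol, and the methoxymethyl member lies lower.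

Subtracting the isopropyl member's reaction energy from the methoxymethyl member's gives the energy of a formal exchange: the methoxymethyl member's reaction forwards, the isopropyl member's backwards.

Between M06-2X/def2-TZVP and ωB97M-V/def2-TZVP the shifts in reaction energy are +0.1 kcal/mol for the isopropyl member, 0.0 kcal/mol for the methoxymethyl member; the difference reads -3.0 kcal/mol at M06-2X/def2-TZVP and -3.1 kcal/mol at ωB97M-V/def2-TZVP and so changes by 0.1 kcal/mol.

For this class the count runs over 480 pairs, which draw on 376 reactions: signs aside, the median is 0.6 kcal/mol for a reaction energy's shift and 0.3 kcal/mol for a difference's change, and 0.7 kcal/mol bounds the change in eight pairs out of ten; for the 354 pairs that can be ranked at M06-2X/def2-TZVP, the ranking at ωB97M-V/def2-TZVP is the same in 334, reversed in none and too close to call in 20; this pair was itself counted.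

In the case of one more pair from this class, estimate the difference at ωB97M-V/def2-TZVP by the one at M06-2X/def2-TZVP; eight times out of ten the two lie within 0.7 kcal/mol; the lower member stays the lower in 334 of 354 pairs that can be ranked; for a single reaction energy the median shift is 0.6 kcal/mol, two times the difference's 0.3 kcal/mol or more; whether either level is right in itself, these counts do not say.

In this pair the difference changes by 0.1 kcal/mol, within the rule's 0.7 kcal/mol; the ranking is the same both times: the methoxymethyl member lies lower at M06-2X/def2-TZVP and at ωB97M-V/def2-TZVP.

How often such an estimate holds was counted on some computed cases of the class; for further cases it may hold less often.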